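`CC[C@@:3]1(c2ccc([N+](=O)[O-])cc2)[CH2:1][C:6](=O)[O:5]1`

Take a look at this reactant with me. It is a four-membered ring with one oxygen in it. Going round that ring you meet C3, C1, C6 and O5. C3 is the busy corner: it carries an ethyl group and a phenyl ring with a nitro group at the para position, and it is also bonded to O5 and C1, so it holds no hydrogen. C1 is a plain methylene group between C3 and C6. C6 is the carbonyl carbon, and O5 joins it back to C3, which makes C6 and O5 the ester link of the ring. Keep in mind, then, that both substituents stand on the carbon that holds the ring oxygen.

Here is the reaction as drawn: `CC[C@@:3]1(c2ccc([N+](=O)[O-])cc2)[CH2:1][C:6](=O)[O:5]1>>CC[C:3](c1ccc([N+](=O)[O-])cc1)=[CH2:1].O=[C:6]=[O:5]`. As drawn, from left to right, this step is a loss of carbon dioxide from a beta-lactone ([2+2] cycloreversion to an alkene).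

Now compare the two sides. Two bonds break: C1-C6 and C3-O5. On the right, C1-C3 rises to a double bond in the alkene, and O5-C6 rises to a double bond in the carbon dioxide. Two of the four ring atoms go into each product.

You need two conventions for what comes next. For the energies, barriers are counted from the minimum at the reactant end of the path; unless something else is named they are given in electronic energy, in the gas phase, at B3LYP-D3(BJ)/def2-SVP. For the bonds, the bond orders are of Wiberg's kind, in the IAO basis.

Let's walk along the path, and put your eye on C3-O5 and on C1-C6: at 51% of the stretch of the path in which the bonds change the electronic energy at B3LYP-D3(BJ)/def2-SVP in the gas phase is 29.5 kcal/mol above the minimum at the reactant end of the path, with C1-C6 at 1.67 Å (bond order 0.72), C3-O5 at 2.23 Å (0.22). Where does the transition state lie? The transition state comes at 56% of the stretch of the path in which the bonds change. Judged by how far the bond changes have come, the transition state is central.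

How high is it? The calculation gives a 30.0 kcal/mol barrier in electronic energy above the minimum at the reactant end of the path at B3LYP-D3(BJ)/def2-SVP in the gas phase. Beside that figure stands a 37.2 kcal/mol barrier in electronic energy above the minimum at the reactant end of the path at ωB97M-V/def2-TZVP//B3LYP-D3(BJ)/def2-SVP in the gas phase.

Which of C3-O5 and C1-C6 has come further at the transition state? At the transition state, C3-O5 is further along than C1-C6. And do the two bonds change together, or one after the other? Along the path C1-C6 lags behind C3-O5. On the scale of the path, C3-O5 is half changed at 37% of the stretch of the path in which the bonds change, while C1-C6 is half changed at 64% of that stretch. The path has a single stage.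

Now look once more at C1-C6 and C3-O5: at 97% of the stretch of the path in which the bonds change the electronic energy at B3LYP-D3(BJ)/def2-SVP in the gas phase is 4.5 kcal/mol above the minimum at the reactant end of the path, with C1-C6 at 2.23 Å (bond order 0.10), C3-O5 at 2.47 Å (0.01). The point at 97% of that stretch is not the path's end: its energy stands 22.2 kcal/mol above the minimum at the product end of the path. The step as a whole comes to a -17.7 kcal/mol reaction energy in electronic energy between the minima at the two ends of the path at B3LYP-D3(BJ)/def2-SVP in the gas phase.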